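On seeing `n1cn(c2c1c(ncn2)N)[C@H]1[C@H](O)[C@H](O)[C@H](O1)C[C:4]#[CH:9].COc1ccc([N:3]=[N+:2]=[N-:1])cc1>>[C@@H]1(O)[C@@H]([C@H](O[C@H]1n1c2ncnc(c2nc1)N)C[c:4]1[n:1][n:2][n:3](-c2ccc(cc2)OC)[cH:9]1)O`, the forecaster judged the alkyne unactivated, with only a methylene group linking it to the sugar.

The reaction is a cycloaddition of an azide to a terminal alkyne that gives the 1,4-triazole.

Reading the drawing, the azide carries the anisyl ring on N3, and N1 is its end nitrogen. C9 is the terminal alkyne carbon with its hydrogen, and C4 carries the methylene group that joins the sugar. The adenine is attached at the other side of that sugar. The new bonds are C9-N3 and C4-N1, and the product carries a triazole ring.

The forecaster was shown the drawings, the changing bonds, the method and what was asked, but no number. It reasoned that such an alkyne would offer little polarisation and no strong frontier orbital help. The forecaster expected the methoxy group on the ring to change the barrier only modestly. It reasoned that the main cost would be distortion, with the azide bending away from linearity and the alkyne bending at both carbons. The forecaster argued that the barrier would resemble that of simple azide and alkyne pairs. It expected an added cost from attraction between the aryl ring and the adenine and sugar hydroxyl groups, part of which would be lost at the transition state.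

On the lengths, the forecaster reasoned that the bond to the substituted nitrogen N3 would run ahead of the bond to the end nitrogen N1. It expected C9-N3 to be the shorter of the two at the transition state, with the alkyl substituent on C4 reinforcing that preference.

The neural network potential OrbMol v2 supplied both energies and geometries. The potential imitates ωB97M-V with def2-TZVPD. A small network taught on related steps at the potential's target DFT level corrected both geometries and energies. The scale is gas-phase electronic energy, from the two partners' complex.

For the height of the step, the calculation arrives at an activation barrier of 25.6 kcal/mol. The blind guess of 23.0 kcal/mol for the barrier proved 2.6 kcal/mol too low. The other energy a chemist asks for here is a reaction energy of -70.5 kcal/mol between the path's two minima. Only one starting arrangement and conformer of the partners was followed.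

Now for the bonds themselves. Charges and Wiberg bond orders were taken from GFN2-xTB. The new bonds show a C9-N3 bond order of 0.23 at the saddle point and a C4-N1 bond order of 0.27. Between the alkyne carbons, the optimised saddle point has a C9-C4 bond order of 2.59. Across the azide, the same structure carries an N3-N2 bond order of 1.46 beside an N2-N1 bond order of 2.05.

The triazole ring of the product has a C9-N3 separation of 1.35 Å at the end of the path and C4-N1 measuring 1.36 Å at the product end of the path.

Next comes C9-N3 measuring 2.16 Å at the saddle. The forecast of 2.10 Å for C9-N3 lay 0.06 Å too short. The partner bond shows C4-N1 at 2.13 Å at the saddle point. The guess of 2.23 Å for C4-N1 lay 0.10 Å too long.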